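On seeing the two structures, the forecaster thought of a cycloaddition in which a ring of five atoms lends four carbons and an alkene lends two. Partner A is `Cl[c:3]1[cH:4][cH:8][cH:7]o1`, which bears C3, C4, C7 and C8, and partner B is `N#C/[CH:6]=[CH:2]/Cl`, which bears C2 and C6. As drawn, C3 carries a chlorine and sits next to the ring oxygen, and C7 sits on the other side of that oxygen with only a hydrogen. In the alkene, C6 carries the cyano group and C2 carries a chlorine. Two bonds form, C3-C6 and C7-C2, and the product is a bicycle in which the oxygen bridges C3 and C7.

The forecaster reasoned that the cyano group would pull electron density out of the alkene and would make C2 its electrophilic end. It reasoned that the ring oxygen would push density toward both C3 and C7, but that the chlorine on C3 should make that carbon the less reactive of the two. From this the forecaster expected unequal bonds at the saddle point, with C7-C2 expected to be the shorter and C3-C6 expected to be the longer. For the barrier, the forecaster argued that the five-membered ring would be a reluctant four-carbon component, since it should give up stabilisation when its conjugation is interrupted. The forecaster judged that a single cyano group would activate the alkene only in part, and that its chlorine should make the approach costlier. The forecaster thought that bringing two molecules into one would add an entropic penalty to the free energy. As to position, the forecaster pictured forming bonds that would still be long and a ring that would be only partly disrupted, and it concluded that the transition state should be central.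

The calculation locates an exo saddle point in which the reacting atoms form a ring of six. The geometry comes before any energy, beginning with the bond at the chlorinated carbon. The optimised structure has C3-C6 at 2.44 Å at the transition state. On this distance, the forecast of 2.50 Å for C3-C6 came out 0.06 Å too long, which counts as a hit. The bond at the unsubstituted ring carbon is next, and here the saddle point shows C7-C2 at 1.93 Å. The forecast of 2.15 Å for C7-C2 came out 0.22 Å too long. For reference, the relaxed bicycle has C3-C6 at 1.59 Å at the product end of the path and C7-C2 at 1.56 Å.

Lengths alone do not say how much bonding has developed, and for that a convention is needed: the bond orders are of Wiberg's kind, in the IAO basis and the charges are IAO charges, at B3LYP-D3(BJ)/def2-SVP. Between the two partners, the bond order of C7-C2 at the transition state, 0.54, is larger than that of C3-C6, 0.26. Within the ring of partner A the calculation finds C3-C4 with a bond order of 1.29 at the transition state, C4-C8 with a bond order of 1.56 and C8-C7 with a bond order of 1.23, and the alkene of partner B shows C6-C2 with a bond order of 1.34. Expressed as progress, C3-C6 has made 29% of its change in bond order, while C7-C2 has made 57% of its change in bond order. As a single measure, on average the two forming bonds stand at 43% of their change in bond order. Now the place of the saddle point along the path: the blind forecast that the transition state would be central holds: this is a central transition state.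

Electron flow between the fragments is also available: partner A has given up 0.23 e of charge at the transition state, and partner B has taken up 0.23 e of charge at the transition state.

The energies remain, and their convention is stated once: energies are given in free energy (low modes after Grimme, 1 atm) at ωB97M-V/def2-TZVP//B3LYP-D3(BJ)/def2-SVP in the gas phase, unless something else is named, and a barrier is counted from the separated molecules. A decomposition of the electronic barrier shows what each fragment pays to reach its shape at the saddle point: the 19.1 kcal/mol of electronic energy to distort partner A, the 17.5 kcal/mol of electronic energy to distort partner B and the electronic interaction energy of -20.0 kcal/mol between them add up to the barrier of 16.6 kcal/mol in electronic energy above the separated molecules at B3LYP-D3(BJ)/def2-SVP in the gas phase. Of the two costs, the electronic distortion energy of partner A at B3LYP-D3(BJ)/def2-SVP in the gas phase, 19.1 kcal/mol, is larger than that of partner B, 17.5 kcal/mol. As for the surroundings, going from the gas phase to the SMD (solvation model based on density) continuum model of acetonitrile at B3LYP-D3(BJ)/def2-SVP, in electronic energy, lowers the barrier, counted from the separated molecules, by 2.0 kcal/mol. For the balance between the two sides, the computed value is a reaction energy of 2.1 kcal/mol in free energy (low modes after Grimme, 1 atm) between the separate, relaxed molecules of the two sides at ωB97M-V/def2-TZVP//B3LYP-D3(BJ)/def2-SVP in the gas phase. The height of the saddle point comes out as a 35.7 kcal/mol barrier in free energy (low modes after Grimme, 1 atm) above the separated molecules at ωB97M-V/def2-TZVP//B3LYP-D3(BJ)/def2-SVP in the gas phase. Against that figure, the blind forecast of 30.0 kcal/mol for the barrier in free energy (low modes after Grimme, 1 atm) above the separated molecules at ωB97M-V/def2-TZVP//B3LYP-D3(BJ)/def2-SVP in the gas phase came out 5.7 kcal/mol too low.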